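Given `C=[C:3](/[C:6](C)=[NH+:4]\[CH2-:9])[CH3:2]>>C=[C:3]=[C:6](C)[NH:4][CH2:9][CH3:2]`, with C9-C2 to be made and C2-C3 to be broken, what happens at the reacting atoms, and how far and which way is the barrier of such a step corrected? The class of this step gathers steps that start from one molecule, drawn from a public data set and recomputed at one level, in each of which, as here, a carbon-carbon bond forms, a carbon-carbon bond breaks, a carbon-carbon single bond becomes a double bond and a carbon-nitrogen double bond becomes a single bond. In the steps of one class the same bonds change and the same ones share an atom; the members have at most 9 non-hydrogen atoms.

The bond to be made is C9-C2 and the bond to be broken is C2-C3; the two share C2, the carbon of a methyl group. In the reactant this methyl group stands on C3. C3 also carries a terminal methylene group through a double bond, and a single bond joins it to C6. C6 bears a methyl group of its own and is doubly bonded to N4. N4 bears one hydrogen and a formal positive charge, and a single bond joins it to C9. C9 is a methylene carbon with a formal negative charge. The reacting atoms thus form an open chain, C2, C3, C6, N4, C9, with C2 and C9 at its two ends. In the same step C6-C3 rises to a double bond, and N4 ends with single bonds alone. Both formal charges are gone from the product. There C3 bears two double bonds, one to its methylene group and one to C6, and the new C9-C2 bond makes C9 and C2 an ethyl group on N4.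

In this class one molecule passes through the saddle point; its barriers here are measured from the minimum at the reactant end of the path, at B3LYP-D3(BJ)/def2-SVP, gas phase, on that level's own geometries and harmonic frequencies. To the electronic barrier is added the change in zero-point energy, the energy that a molecule's vibrations keep even at absolute zero. This step's barrier is 55.1 kcal/mol in electronic energy and 52.8 kcal/mol with zero-point energy: a correction of -2.3 kcal/mol. In the 35 steps counted for this class the median correction is -2.0 kcal/mol, four in five from -2.3 kcal/mol to -0.6 kcal/mol; this step's correction lies at the lower end of that range. With 2.0 kcal/mol taken off, the electronic barrier met the barrier with zero-point energy within 1.4 kcal/mol in at least four of five counted steps; the same serves for a further step of the class. Checked on this step itself: 53.1 kcal/mol from the rule, 52.8 kcal/mol from the calculation, a distance of 0.3 kcal/mol, inside the margin.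

How often such an estimate holds was counted on some computed cases of the class; for further cases it may hold less often.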